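`FC(F)(F)c1cccc(/[N:2]=[CH:7]/[CH:9]=[N+:6]=[N-:1])c1`

Which bonds have to be made and broken between N2, N1 and their neighbours? You can read them off the reaction as drawn: `FC(F)(F)c1cccc(/[N:2]=[CH:7]/[CH:9]=[N+:6]=[N-:1])c1>>FC(F)(F)c1cccc(-[n:2]2[n:1][n:6][cH:9][cH:7]2)c1`. The step drawn here, read from left to right, is a ring closure of an alpha-diazoimine to a 1,2,3-triazole.

Start on the left. You have an open chain of five heavy atoms, running N2, C7, C9, N6, N1. N2 is the imine nitrogen, double-bonded to C7, and it carries a benzene ring with a trifluoromethyl group meta to N2. C7 and C9 each bear one hydrogen and are joined by a single bond. C9 is the diazo carbon, double-bonded to N6, and N6 is double-bonded to the terminal atom N1. What about formal charges? N6 is drawn with a plus and N1 with a minus, and N1 bears no substituent. Now, which bond is new? N2-N1 forms, and it joins the two ends of the chain. And what has to break? The drawing loses no connection between two atoms; what remains is a change of bond order. N2-C7 and C9-N6 each drop to a single bond, and C7-C9 rises to a double bond. What do you have on the right? You have a five-membered triazole ring with three adjacent nitrogens and N1 in the middle of them. N2 bears the aryl ring, C7 and C9 bear one hydrogen each, and the formal charges are gone.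

The geometries come from B3LYP-D3(BJ)/def2-SVP; the barriers, electronic energies in the gas phase, count from the reactant at its lowest located minimum. This step's barrier is 12.3 kcal/mol at M06-2X/def2-TZVP and 9.9 kcal/mol at ωB97M-V/def2-TZVP: it moves by -2.4 kcal/mol. The 80 steps of its class computed alike show -2.4 kcal/mol in the median for that change, eight of ten between -3.0 kcal/mol and -1.9 kcal/mol: this step lies inside that span. For a next step computed alike expect the barrier at ωB97M-V/def2-TZVP within 0.6 kcal/mol of its barrier at M06-2X/def2-TZVP plus the class's median: the sum lay that near in eight of ten or more of the steps counted. With nothing added this step's barriers at M06-2X/def2-TZVP and at ωB97M-V/def2-TZVP lie 2.4 kcal/mol apart; adding the median gives 9.9 kcal/mol and leaves 0.0 kcal/mol: within the allowance. None of the 80 steps counted is this step.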